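`CC[C:5]1=[C:8](OC)[C@H:6]2CC[C@@H:3]1[C:9]2=[O:4]>>CC[C:5]1=[CH:3]CC[CH:6]=[C:8]1OC.[C-:9]#[O+:4]`

`COC(=O)[C:5]1=[C:8](OC)[C@@H:6]2CC[C@H:3]1[C:9]2=[O:4]>>COC(=O)[C:5]1=[CH:3]CC[CH:6]=[C:8]1OC.[C-:9]#[O+:4]`

The two reactions drawn here belong to one class: read from left to right, each is a cheletropic loss of carbon monoxide from a cyclic ketone to a diene.

The ethyl member and the methoxycarbonyl member share one skeleton, a bridged bicyclic ketone built on a six-membered carbon ring. In this skeleton C3 and C6 are the bridgeheads. Three bridges join them: the carbonyl carbon C9, double-bonded to O4; a chain of two methylene groups; and the pair C5 and C8, linked by a double bond. C8 carries a methoxy group in both molecules. Two bonds break in each reaction: C6-C9 and C3-C9. No pair of atoms that starts apart ends up bonded. Within the ring, C6-C8 rises to a double bond, C5-C3 rises to a double bond, and C8-C5 drops to a single bond; outside it, C9-O4 rises to a triple bond. The one group that is changed sits on C5: an ethyl group in the ethyl member, a methoxycarbonyl group in the methoxycarbonyl member. C5 is an end of neither breaking bond; it stands next to C3, an end of C3-C9. Each reaction gives carbon monoxide, made up of C9 and O4, and a cyclohexadiene. This diene bears the methoxy group on C8 and the changed group on C5.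

A gap is called only where it is larger than 1.0 kcal/mol; both levels are asked on one set of geometries, optimised at B3LYP-D3(BJ)/def2-SVP; a barrier means, for both members, the height above the reactant at its lowest located minimum; the numbers compared are electronic energies in the gas phase. At B3LYP/def2-SVP the calculation gives 33.9 kcal/mol for the ethyl member and 38.5 kcal/mol for the methoxycarbonyl member, a gap of 4.6 kcal/mol with the ethyl member as the lower. At B3LYP-D3(BJ)/def2-SVP, the ethyl member has a barrier of 33.4 kcal/mol and the methoxycarbonyl member one of 38.2 kcal/mol, a gap of 4.8 kcal/mol with the ethyl member as the lower. With the change of level the ethyl member's barrier moves by -0.5 kcal/mol and the methoxycarbonyl member's by -0.3 kcal/mol; the methoxycarbonyl member's barrier less the ethyl member's makes a gap of +4.6 kcal/mol before the change and of +4.8 kcal/mol after, a move of 0.2 kcal/mol. With 320 pairs of 264 reactions of this class counted, a barrier's move has a median size of 1.0 kcal/mol, a gap's move one of 0.3 kcal/mol, and eight of ten gaps move by no more than 0.6 kcal/mol; of the 129 pairs whose gap is called at B3LYP/def2-SVP, the order is kept at B3LYP-D3(BJ)/def2-SVP by 110, turned round by none and too close to call for 19; this pair is among those counted. If a further pair of this class is in question, take the gap at B3LYP/def2-SVP as the estimate of the gap at B3LYP-D3(BJ)/def2-SVP, usually to within 0.6 kcal/mol; against a gap's 0.3 kcal/mol, a barrier's own median move is 1.0 kcal/mol: twice as much or more; how true either level is lies outside these numbers. Here the gap moves by 0.2 kcal/mol and so lies within the 0.6 kcal/mol that eight of ten keep; the ethyl member has the lower barrier at B3LYP/def2-SVP and at B3LYP-D3(BJ)/def2-SVP alike: the order holds.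

How often such an estimate holds was counted on some computed cases of the class; for further cases it may hold less often.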